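Read the groups off the reacting atoms in `O[O:9][CH2:3]O.C[C:6](C)=[CH2:8]>>C[C:6](C)([O:9]O)[CH2:8][CH2:3]O`: C3 carries a hydroxyl group and O9, O9 carries a hydroxyl group of its own, C6 bears two methyl groups, and C8 is the methylene end of a double bond. A carbon-carbon bond forms, a carbon-oxygen bond forms, a carbon-oxygen bond breaks and a carbon-carbon double bond becomes a single bond: this pattern the step shares with the other members of its class, steps that start from two molecules, all from a public data set, all recomputed alike. The class takes in which changing bonds share an atom and leaves out all else in a structure; in size the members go up to 10 non-hydrogen atoms. What are the two molecules? `O[CH2:3][O:9]O` is a hydroperoxide with a single carbon, C3, a methylene group between its hydroxyl group and the peroxide unit. `[CH2:8]=[C:6](C)C` is an alkene of four carbons, with its double bond between C6 and C8. Which bonds change? C3-C8 forms, and it joins the methylene carbon of one molecule to the methylene end of the other. O9-C6 forms, and it puts the peroxide oxygen on the carbon with the two methyl groups. C3-O9 breaks, and C6-C8 drops to a single bond. Where do the reacting atoms meet? At the saddle point C3, C8, C6 and O9 form a ring of four atoms. And what is new in the product, `C[C:6](C)([CH2:8][CH2:3]O)[O:9]O`? C6 now bears the hydroperoxy group through O9, and C8 and C3 now form a chain that ends in the hydroxyl group of C3. Both barriers are electronic energies in the gas phase, counted from the separated molecules, on geometries from B3LYP-D3(BJ)/def2-SVP. 64.9 kcal/mol at B3LYP-D3(BJ)/def2-SVP, 74.1 kcal/mol at ωB97M-V/def2-TZVP: this step's barrier moves by +9.2 kcal/mol between the two. The 179 steps of its class computed alike show +5.3 kcal/mol in the median for that change, eight of ten between +2.7 kcal/mol and +9.2 kcal/mol: this step lies at the upper edge of that span. For a next step computed alike expect the barrier at ωB97M-V/def2-TZVP within 3.9 kcal/mol of its barrier at B3LYP-D3(BJ)/def2-SVP plus the class's median: eight of ten or more of the counted steps lay inside. With nothing added this step's barriers at B3LYP-D3(BJ)/def2-SVP and at ωB97M-V/def2-TZVP lie 9.2 kcal/mol apart; once the median is added the distance is 3.9 kcal/mol (the sum: 70.2 kcal/mol): within the allowance. This step belongs to the 179 steps counted.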